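I start with what is drawn. One partner is `C[CH:9]([NH2:3])[OH:2]`. Its carbon C9 carries a methyl group, the hydroxyl oxygen O2 and the amino nitrogen N3. N3 holds the hydrogen H3. The other partner is `[H]/[N:4]=[N:1]\[H]`, two doubly bonded nitrogens, N1 and N4, each with one hydrogen. The products are `[H]/N=C/C` and `NNO`.

I list the bonds. N3-H3 breaks. H3-N4 forms. C9-O2 breaks. O2-N1 forms. C9-N3 rises to a double bond. N1-N4 drops to a single bond. I count the ring of reacting atoms: C9, O2, N1, N4, H3, N3. That makes six.

What would one expect from the structures alone? The forecaster reasoned that the two transfers differ in cost. It thought the hop of the hydrogen from nitrogen to nitrogen would be cheap. It reasoned that moving the oxygen would be expensive, since a strong bond to carbon is traded for a weak bond to nitrogen. It thought that the new double bond at C9 would repay only part of that. On that reasoning it expected a high barrier. The forecaster argued that H3 should begin to leave N3 while still only partly shared with N4. It expected the heavy atoms to reorganize at the end, so the transition state should come late. It expected one continuous passage with no pause on the way.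

Now I walk the path. I fix my conventions before any number: the level is B3LYP-D3(BJ)/def2-SVP in the gas phase and the energies are given in electronic energy, unless something else is named; a barrier is counted from the complex of the two partners. Also, bond orders are Wiberg bond orders in the IAO basis.

I look at the reactant end of the stretch. Where do the four single bonds stand there? The calculation gives a clear view: at 1% of the stretch of the path in which the bonds change the electronic energy at B3LYP-D3(BJ)/def2-SVP in the gas phase is 13.8 kcal/mol above the complex of the two partners, with H3-N4 at 1.95 Å (bond order 0.06), O2-N1 at 2.34 Å (0.05), N3-H3 at 1.02 Å (0.86), C9-O2 at 1.51 Å (0.86).

Next I ask how high the top is. The calculation gives a barrier of 55.2 kcal/mol in electronic energy above the complex of the two partners at B3LYP-D3(BJ)/def2-SVP in the gas phase. On the same geometry it gives a barrier of 64.6 kcal/mol in electronic energy above the complex of the two partners at ωB97M-V/def2-TZVP//B3LYP-D3(BJ)/def2-SVP in the gas phase. On the height: the blind forecast of 45.0 kcal/mol for the barrier in electronic energy above the complex of the two partners at B3LYP-D3(BJ)/def2-SVP in the gas phase came out 10.2 kcal/mol too low.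

Where on the stretch is that top? The calculation says that the transition state comes at 56% of the stretch of the path in which the bonds change. On the position: the blind forecast that the transition state would be late does not hold: judged by how far the bond changes have come, the transition state is central.

Now the hydrogen. It sits between two nitrogens, and I want to know how its two bonds trade. By the calculation, at the transition state, N3-H3 and H3-N4 are about equally far along. On the sequence: the blind forecast that N3-H3 would change before H3-N4 along the path does not hold: along the path N3-H3 and H3-N4 change together.

Does the path pause anywhere? On its shape: the forecast that the path would run in one stage holds: along the path the bonds change in one stage.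

I finish at the product end. I look at the same four bonds once more, with the oxygen now at N1 and the hydrogen at N4. According to the calculation, at 99% of the stretch of the path in which the bonds change the electronic energy at B3LYP-D3(BJ)/def2-SVP in the gas phase is 36.0 kcal/mol above the complex of the two partners, with H3-N4 at 1.03 Å (bond order 0.82), O2-N1 at 1.59 Å (0.83), N3-H3 at 1.86 Å (0.09), C9-O2 at 2.42 Å (0.05).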